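Question: for the rearrangement `[H]/N=[C:5](N)/[C:8](=N\[H])[C:4](/N)=[N:6]/C>>[H]/N=[C:5](\N)[N:6](C)[C:4](N)=[C:8]=N`, how high is the barrier, how long are the two changing bonds at the transition state, and where on the path does that transition state lie?

The forecaster thought at once of an amidine carbon walking across a three-atom unit. That much can be read off the drawing. In the reactant `[H]/N=[C:5](N)/[C:8](=N\[H])[C:4](/N)=[N:6]/C`, C5 bears an amino group and an imino group and is bonded to C8. C8 carries an imino group of its own and is joined to C4. C4 bears an amino group and is doubly bonded to N6, the nitrogen with the methyl group. In the product `[H]/N=[C:5](\N)[N:6](C)[C:4](N)=[C:8]=N`, C5 sits on N6. The bond C5-N6 forms and the bond C8-C5 breaks. C4-C8 rises to a double bond, and C4-N6 drops to a single bond, so C8 ends up in a cumulated unit with its nitrogen. The four reacting atoms C5, C8, C4 and N6 make up a ring of four atoms at the transition state, and no second molecule takes part.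

From there the forecaster reasoned toward the barrier. It reasoned that a shift through so small a cyclic array would be awkward, because the migrating carbon should have to keep partial bonding to both ends while the pi system at C4 reorganizes. The forecaster thought that the amino groups on C5 and C4 would help somewhat, and that this help would leave the climb a high one. The forecaster judged the cumulated product to be less stable than the conjugated chain of the reactant, so it expected the step to cost energy. The forecaster inferred that the transition state would come late and should look like the product. In the forecaster's view the new bond to nitrogen would already be fairly short there, while the carbon-carbon bond was expected to be stretched somewhat beyond it.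

Now to what the calculation gives, geometry before energy. The saddle point shows 1.56 Å for C5-N6 and 1.91 Å for C8-C5 at the transition state. For reference, the calculation has C8-C5 measuring 1.53 Å at the reactant end of the path, and at the other end it has C5-N6 measuring 1.40 Å at the product end of the path.

How far has each bond changed at that point? A convention comes before the answer: bond orders are Wiberg bond orders in the IAO basis and charges are IAO charges, at B3LYP-D3(BJ)/def2-SVP. The calculation finds a C5-N6 bond order of 0.75 at the transition state and a C8-C5 bond order of 0.52. Put as progress, C5-N6 stands at 69% of its change in bond order, and C8-C5 stands at 46% of its change in bond order. In the calculation, C5-N6 is further along than C8-C5 at the transition state. The average is the figure that locates the saddle point: on average the two forming and breaking bonds stand at 57% of their change in bond order at the transition state. The other two bonds of the ring show a C4-C8 bond order of 1.01 and a C4-N6 bond order of 1.46. The calculation also gives a synchronicity of 0.80 at the transition state. On the shape of the route, the path runs in two stages through a single transition state, with no minimum between them.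

The charges say how the electrons are spread over the ring. At the start the calculation puts 0.24 e on C5 at the reactant end of the path, 0.13 e on C8 and -0.36 e on N6. At the saddle point it puts 0.32 e on C5 at the transition state, -0.06 e on C8 and -0.11 e on N6.

The energies come next, and their convention is this: energies are given in electronic energy at ωB97M-V/def2-TZVP//B3LYP-D3(BJ)/def2-SVP in the gas phase, unless something else is named, and a barrier is counted from the minimum at the reactant end of the path. For the climb the calculation gives a 66.7 kcal/mol barrier in electronic energy above the minimum at the reactant end of the path at ωB97M-V/def2-TZVP//B3LYP-D3(BJ)/def2-SVP in the gas phase. Across the three methods, the same saddle point gives a barrier in electronic energy above the minimum at the reactant end of the path in the gas phase of 69.5 kcal/mol at B3LYP-D3(BJ)/def2-SVP, 67.0 kcal/mol at M06-2X/def2-TZVP and 66.7 kcal/mol at ωB97M-V/def2-TZVP. For the whole step the calculation gives a reaction energy of 31.9 kcal/mol in electronic energy between the minima at the two ends of the path at ωB97M-V/def2-TZVP//B3LYP-D3(BJ)/def2-SVP in the gas phase.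

That answers the question, and the forecast can be set against it item by item. On the barrier: the blind forecast of 50.0 kcal/mol for the barrier in electronic energy above the minimum at the reactant end of the path at ωB97M-V/def2-TZVP//B3LYP-D3(BJ)/def2-SVP in the gas phase came out 16.7 kcal/mol too low. On the new bond to nitrogen: the blind forecast of 1.95 Å for C5-N6 at the transition state came out 0.39 Å too long. On the carbon-carbon bond that is given up: the forecast of 2.15 Å for C8-C5 came out 0.24 Å too long. On the place of the saddle point along the path: the blind forecast that the transition state would be late does not hold: the transition state is central.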